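Start with the ring of five reacting atoms at the saddle point of this step, `CC[C:8]#[N+:5][N-:2]C.Cl[C:4]#[CH:1]>>CC[c:8]1[n:5][n:2](C)[c:4](Cl)[cH:1]1`: C8, N5, N2, C4 and C1, in that order around. As drawn, from left to right, this step is a 1,3-dipolar cycloaddition of a nitrile imine to an alkyne.

Left side of the arrow, the nitrile imine `CC[C:8]#[N+:5][N-:2]C`: the three atoms that matter are the chain C8, N5, N2. C8 carries an ethyl group and is joined to N5 by a triple bond. N5 has no substituent of its own and holds the formal plus charge. N2 is singly bonded to N5, carries a methyl group and holds the formal minus charge. The reacting ends of this chain are C8 and N2, with N5 in the middle.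

Other molecule, the alkyne `[CH:1]#[C:4]Cl`: two carbons, C4 and C1, joined by a triple bond. C4 carries the chlorine, C1 carries the one hydrogen. That is the whole molecule, four atoms.

The pairing to keep straight: C8 goes with C1, and N2 goes with C4. C8-C1 forms, a new carbon-carbon bond. N2-C4 forms, a new carbon-nitrogen bond. So two bonds form, and no atom leaves: nothing is lost from either molecule. C8-N5 is triple as drawn in the nitrile imine, and C1-C4 is triple as drawn in the alkyne. Neither is drawn triple in the product.

The product, `CCc1cc(Cl)n(C)n1`, is one new five-membered ring holding two bonded nitrogens and three carbons, with no formal charges left. The chlorine-bearing carbon is now bonded to the nitrogen with the methyl group, and the carbon with the ethyl group is now bonded to the carbon with the hydrogen.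

B3LYP-D3(BJ)/def2-SVP for energies, geometries and harmonic frequencies alike, ideal gases at 298.15 K and 1 atm each; in this class two molecules meet at the saddle point, and barriers count from the separated molecules. From electronic to Gibbs free energy a barrier adds three changes: zero-point energy, thermal enthalpy, and entropy times minus the temperature. A correction of +11.3 kcal/mol leads from 3.8 kcal/mol in electronic energy to 15.1 kcal/mol in free energy. Two molecules become one unit at the saddle point, so free motion turns into vibration: the entropy term alone comes to +11.2 kcal/mol. Four in five of 108 counted reactions of the class show a correction from +11.3 kcal/mol to +13.9 kcal/mol, median +12.3 kcal/mol; here it lies at the lower end of that range. A margin of 1.6 kcal/mol around the electronic barrier plus 12.3 kcal/mol took in at least four in five of these reactions: keep it for a further reaction. Here: 16.1 kcal/mol by the sum, 15.1 kcal/mol by the calculation: 1.0 kcal/mol apart, inside the margin.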